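How high is the barrier when an aryl ring turns through the plane of the ring it is attached to, in each of these two molecules? The answer starts from the drawings. The first is `[c:6]1(ccc[cH:3][c:2]1-[c:5]1[n:4]c(c(C#N)c[c:7]1-[c:8]1ccc(cc1)Cl)-c1cccnc1)Cl`, compound P, a pyridine ring that carries a nitrile group, a second pyridine ring and two chlorophenyl rings. The second is `O=C(c1[n:11][c:10](-[c:15]2[c:12]([Cl:14])ccc[cH:13]2)[n:9](-[c:16]2ccc(cc2)Cl)c1CC)NN1CCCCC1`, compound Q, an imidazole ring that carries an ethyl group, a carbonyl side chain ending in a piperidine ring, and two aryl rings. A neural network potential named OrbMol v2 yielded both geometries and energies. In both, the moving bond joins a chlorophenyl ring to a ring carbon flanked by a bare ring nitrogen. Each shows a biaryl-type turn through the plane. Around C5-C2 of compound P, N4 is bare, C7 bears an aryl ring, C3 bears a hydrogen and C6 bears a chlorine. Around C15-C10 of compound Q, N9 bears an aryl ring, N11 is bare, C12 bears a chlorine and C13 bears a hydrogen. The pattern at the two axes is alike: one flanking atom of the central ring is a bare nitrogen, the other carries an aryl ring, and the turning ring holds a chlorine and a hydrogen. The difference lies in the central ring, a pyridine in the first case and an imidazole in the second, with the aryl ring on carbon in the first and on nitrogen in the second.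

Take compound P first. Going through the plane brings C7 of compound P past C3 and N4 past C6. At the outset the twist about C5-C2 of compound P is about 70°, at the top 0°, at the finish about 70°. C7-C8 of compound P turns as well on the way. At the top, where C7 of compound P meets C3, C8···H3 is down to 2.15 Å. Values are gas-phase electronic energy, measured from the starting form. The path of this molecule contains a climb of 13.2 kcal/mol to the saddle point for compound P. One starting conformer of each molecule was followed. The end of compound P lies at 0.2 kcal/mol against the start, which counts as level. The potential was built to copy ωB97M-V/def2-TZVPD.

Compound Q comes next. In the flat form of compound Q C12 lines up with N11, and C13 with N9. The twist about C15-C10 of compound Q moves from about 80° through 0° at the top to about 75°. N9-C16 of compound Q turns as well on the way. Where C12 of compound Q passes N11, Cl14···N11 closes to 2.87 Å at the top. The energy profile here peaks at a saddle point 7.2 kcal/mol above the start for compound Q. The end of compound Q lies at 0.0 kcal/mol against the start, which counts as level. Each molecule has a single located transition state here, and more may exist. Setting the two climbs side by side gives the answer to the question. From compound Q to compound P the barrier goes up by 6.0 kcal/mol. Away from the moving bond, compound P has its nitrile group and second pyridine ring, and compound Q has its ethyl group and piperidine side chain. These molecules differ in more than the groups next to the axis.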